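Question: along what path does the step `CC(C)(C)c1cccc[c:8]1[N+:5]#[C-:6]>>CC(C)(C)c1cccc[c:8]1[C:6]#[N:5]` run, where does its transition state lie, and how high is its barrier?

At the reactant end of the path stands `[C-:6]#[N+:5][c:8]1ccccc1C(C)(C)C`. Its benzene ring has six carbon atoms, and two neighbouring ring positions are occupied, while the other four carry hydrogen. One of the two bears a tert-butyl group, a central carbon with three methyl groups. The other is C8, which bears N5, and N5 is joined by a triple bond to the terminal carbon C6. As drawn, N5 has a formal positive charge and C6 a formal negative charge. The sequence outward from the ring is thus carbon, nitrogen, carbon.

As drawn, from left to right, this step is a rearrangement of an isocyanide to a nitrile.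

In the drawn product, `CC(C)(C)c1cccc[c:8]1[C:6]#[N:5]`, the tert-butyl group still stands on the ring neighbour of C8, but the sequence outward from the ring is now carbon, carbon, nitrogen: C8 is bonded to C6, C6 is joined to N5 by a triple bond, and the formal charges are gone. Nothing else is drawn on either side of the arrow, so one molecule goes over into one molecule.

Two bonds change. C8-C6 forms. C8-N5 breaks. The link between N5 and C6 is drawn as a triple bond on both sides of the arrow. C6 has to bond to the very ring carbon that N5 leaves.

This leaves several questions open. Does the path run in one stage or in more? Where along it does the transition state lie, and how high does the energy stand there? Do C8-C6 and C8-N5 change together or one after the other?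

Two conventions apply from here on. Energies are given in electronic energy at B3LYP-D3(BJ)/def2-SVP in the gas phase, unless something else is named, and a barrier is counted from the minimum at the reactant end of the path. By bond order is meant the Wiberg bond order in the IAO basis, by charge the IAO charge.

What there is to look at in the molecule is the pair of distances from C8, one to C6 and one to N5, each with its bond order. In the calculation, 24% into the stretch of the path in which the bonds change, the electronic energy at B3LYP-D3(BJ)/def2-SVP in the gas phase stands at 32.0 kcal/mol above the minimum at the reactant end of the path; C8-C6 is 2.06 Å long (bond order 0.18), C8-N5 is 1.49 Å long (0.86).

As to the shape of the profile, the path runs in one stage.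

The next place to look is the transition state. The transition state comes at 63% of the stretch of the path in which the bonds change, and judged by how far the bond changes have come, the transition state is late.

The same pair of distances can now be read at that saddle point. On the computed path, 63% into the stretch of the path in which the bonds change, the electronic energy at B3LYP-D3(BJ)/def2-SVP in the gas phase stands at 43.1 kcal/mol above the minimum at the reactant end of the path; C8-C6 is 1.65 Å long (bond order 0.68), C8-N5 is 1.79 Å long (0.45).

How high is this saddle point? The calculation finds a barrier in electronic energy above the minimum at the reactant end of the path at B3LYP-D3(BJ)/def2-SVP in the gas phase that comes to 43.1 kcal/mol. Beside it stands a barrier in electronic energy above the minimum at the reactant end of the path at ωB97M-V/def2-TZVP//B3LYP-D3(BJ)/def2-SVP in the gas phase that comes to 38.4 kcal/mol.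

And the two bonds, do they change together or one after the other? C8-C6 reaches half of its change at 54% of the stretch of the path in which the bonds change, and C8-N5 reaches half of its change at 57% of that stretch.

The pair of distances is worth one more look on the other side of the transition state. There, 96% into the stretch of the path in which the bonds change, the electronic energy at B3LYP-D3(BJ)/def2-SVP in the gas phase stands at 23.6 kcal/mol above the minimum at the reactant end of the path; C8-C6 is 1.50 Å long (bond order 0.98), C8-N5 is 2.20 Å long (0.06). At 96% of that stretch the path is not yet at its end: the energy there lies 43.4 kcal/mol above the minimum at the product end of the path. The step has a reaction energy of -19.8 kcal/mol in electronic energy between the minima at the two ends of the path at B3LYP-D3(BJ)/def2-SVP in the gas phase.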